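Let us start with what you can read off the drawing of the reactant, `C[C:6]1=[N:5][O:2][C:9](O)([CH2:3]C)C1`. It is a ring of five atoms. C9 carries a hydroxyl group and an ethyl group, and the ethyl group is attached through its methylene carbon C3. C9 is also bonded to the ring oxygen O2, which is bonded to N5, and N5 is doubly bonded to C6. C6 carries a methyl group. One ring methylene joins C6 and C9.

What has to happen? Compare the product, `C[C@@:6]1([CH2:3]C)C[C-:9](O)[O+:2]=[N:5]1`. The ethyl group now sits on C6, beside the methyl group. So C9-C3 breaks and C3-C6 forms. The ring stays closed throughout. As drawn, the product has a negative formal charge on C9 and a positive one on O2. The reacting atoms C3, C9 and C6 close a ring of four atoms with the ring methylene between the two termini.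

Now, what would you say with the drawings alone? A forecaster tried this. The forecaster reasoned that the charge-separated product should lie high above the reactant. It reasoned that a migrating alkyl carbon has neither a lone pair nor a pi system for gripping two non-adjacent carbons at once. The forecaster concluded that the bridging arrangement would need two weak partial bonds, and it expected a barrier beyond what heating can supply. Since the product should lie high, the forecaster expected a transition state resembling it. The forecaster thought that the old bond would have to be largely cut before C3 could reach across, so that breaking should come ahead of forming. It expected no intermediate-like pause on the way.

Let us walk the path. Two conventions, said once: barriers are counted from the minimum at the reactant end of the path; unless something else is named they are given in electronic energy, in the gas phase, at B3LYP-D3(BJ)/def2-SVP; and the bond orders are of Wiberg's kind, in the IAO basis.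

Where do the two bonds to C3 stand at a point in the opening part of the stretch? 27% into the stretch of the path in which the bonds change, the electronic energy at B3LYP-D3(BJ)/def2-SVP in the gas phase stands at 54.7 kcal/mol above the minimum at the reactant end of the path; C3-C6 is 2.46 Å long (bond order 0.06), C9-C3 is 2.05 Å long (0.73).

Keep your eye on the same two distances and go to the far end of the stretch. 98% into that stretch the energy stands at 64.7 kcal/mol; C3-C6 is 1.69 Å long (bond order 0.88), C9-C3 is 2.63 Å long (0.03).

How high is the top between these two points? The calculation gives a 78.9 kcal/mol barrier in electronic energy above the minimum at the reactant end of the path at B3LYP-D3(BJ)/def2-SVP in the gas phase. On the same geometries a second functional gives an 83.7 kcal/mol barrier in electronic energy above the minimum at the reactant end of the path at ωB97M-V/def2-TZVP//B3LYP-D3(BJ)/def2-SVP in the gas phase. On the height: the blind forecast of 65.0 kcal/mol for the barrier in electronic energy above the minimum at the reactant end of the path at B3LYP-D3(BJ)/def2-SVP in the gas phase came out 13.9 kcal/mol too low.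

Where along the stretch does the top sit? The transition state lies at 65% of the stretch of the path in which the bonds change. On its position: the blind forecast that the transition state would be late holds: judged by how far the bond changes have come, the transition state is late.

Does the path pause anywhere? On its shape: the forecast that the path would run in one stage holds: along the path the bonds change in one stage.

And the sequence of the two bonds to C3? C9-C3 reaches half of its change at 49% of the stretch of the path in which the bonds change, and C3-C6 reaches half of its change at 66% of that stretch. On the sequence: the blind forecast that C9-C3 would change before C3-C6 along the path has the numbers leaning for it: they put C9-C3 ahead, though not by enough on every measure for a firm call.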